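`CO[C:1](=[CH2:2])/[CH:4]=[CH:9]/OC(C)=O.[CH2:3]=[CH2:7]`

I start with the bonds. C2-C3 forms. C9-C7 forms. That joins the two ends of the diene `CO[C:1](=[CH2:2])/[CH:4]=[CH:9]/OC(C)=O` to the two carbons of ethene `[CH2:3]=[CH2:7]`.

Now the bonds that are already there. C2-C1 drops to a single bond. C4-C9 drops to a single bond. C3-C7 drops to a single bond. C1-C4 rises to a double bond. I check this against the product `CO[C:1]1=[CH:4][C@@H:9](OC(C)=O)[CH2:7][CH2:3][CH2:2]1`. The methoxy group stays on C1. The acetoxy group stays on C9, which now carries four different neighbours. The drawn product is a cyclohexene. Good.

At the saddle point the reacting atoms C1, C2, C3, C7, C9 and C4 form a ring of six atoms.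

I need an energy, and an energy needs a convention. I fix it now: what follows is electronic energy at B3LYP-D3(BJ)/def2-SVP in the gas phase wherever nothing else is named, with each barrier counted from the separated molecules. The saddle point and the minima on both sides were optimised at that level. Every other level is a single point on those same structures.

What is open? How high is the barrier at the geometry's own level? What does each other level do to it? I take the shifts one at a time and commit to each.

I begin by leaving out the dispersion term and changing the basis set: in electronic energy in the gas phase, the change from B3LYP-D3(BJ)/def2-SVP to B3LYP/6-31G(d)//B3LYP-D3(BJ)/def2-SVP raises the barrier, counted from the separated molecules, by 7.2 kcal/mol.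

I put the dispersion term back and keep that basis set: in electronic energy in the gas phase, the change from B3LYP-D3(BJ)/def2-SVP to B3LYP-D3(BJ)/6-31G(d)//B3LYP-D3(BJ)/def2-SVP moves the barrier, counted from the separated molecules, by 0.9 kcal/mol, which counts as about the same.

I stay with this method and go to the triple-zeta basis: in electronic energy in the gas phase, the change from B3LYP-D3(BJ)/def2-SVP to B3LYP-D3(BJ)/def2-TZVP//B3LYP-D3(BJ)/def2-SVP raises the barrier, counted from the separated molecules, by 3.4 kcal/mol.

Now the other functional, with its Pople basis: in electronic energy in the gas phase, the change from B3LYP-D3(BJ)/def2-SVP to M06-2X/6-311+G(d,p)//B3LYP-D3(BJ)/def2-SVP raises the barrier, counted from the separated molecules, by 4.2 kcal/mol.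

The remaining level comes next: in electronic energy in the gas phase, the change from B3LYP-D3(BJ)/def2-SVP to M06-2X/def2-TZVP//B3LYP-D3(BJ)/def2-SVP raises the barrier, counted from the separated molecules, by 5.5 kcal/mol.

Those are the shifts. How high, then, are the barriers themselves? I collect them in the same order, with the geometry's own level in front: keeping the structures of the saddle point and of the minima on both sides as B3LYP-D3(BJ)/def2-SVP gave them, the barrier in electronic energy above the separated molecules in the gas phase is 17.0 kcal/mol at B3LYP-D3(BJ)/def2-SVP, 24.2 kcal/mol at B3LYP/6-31G(d), 16.1 kcal/mol at B3LYP-D3(BJ)/6-31G(d), 20.4 kcal/mol at B3LYP-D3(BJ)/def2-TZVP, 21.2 kcal/mol at M06-2X/6-311+G(d,p) and 22.5 kcal/mol at M06-2X/def2-TZVP.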